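The question is this: for the step `c1ccc([C:6]#[N+:7][S-:4])cc1.Fc1ccccc1[C:3]#[CH:5]>>Fc1ccccc1-[c:3]1[c:6](-c2ccccc2)[n:7][s:4][cH:5]1`, how high is the barrier, how long are the two forming bonds at the transition state, and what does that transition state look like?

The forecaster reasoned at first sight that the carbon end C6 would be more reactive than the soft, diffuse sulfur S4. As drawn, from left to right, this step is a 1,3-dipolar cycloaddition of a nitrile sulfide to an alkyne. Partner A is `[S-:4][N+:7]#[C:6]c1ccccc1`, which bears S4, C6 and N7, and partner B is `[CH:5]#[C:3]c1ccccc1F`, which bears C3 and C5. In partner A the chain runs from C6 through N7 to S4, with a phenyl ring on C6, a formal positive charge on N7 and a formal negative charge on S4. In partner B the carbon C3 bears the ortho-fluorophenyl ring and the carbon C5 bears a hydrogen. C6-N7 and C3-C5 are both drawn as triple bonds in the reactants. The drawing joins C6 to C3 and S4 to C5, so the two aryl rings end up on neighbouring carbons. The product holds a five-membered ring.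

The forecaster reasoned that sulfur was large and polarizable and that its bonds were long. It expected the long reach of the sulfur orbitals to supply stabilization even at a long S4-C5 distance. The forecaster expected C6-C3 to be the shorter of the two contacts at the transition state. It reasoned that bringing C6 and C3 together would put two aryl groups side by side at some cost. The forecaster judged nitrile sulfides to be quite reactive dipoles with a small gap to the alkyne. That reactivity was expected to keep the barrier above the complex down, and the two aryl groups were expected to push it up. The forecaster argued that the forming bonds would still be long and the alkyne only mildly bent at the saddle point. It reasoned that the strongly exothermic ring closure would keep the transition state from being very late. It concluded that the transition state would be central.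

What kind of path links the two ends? The calculation locates a saddle point with a single imaginary frequency of 389i cm-1, and the path runs in one stage. Of the stretching of the two forming bonds in the imaginary mode, C6-C3 makes up 72%.

How long are the two contacts at that saddle point? The optimised structure has a C6-C3 distance of 2.39 Å at the transition state. The forecast of 2.25 Å for C6-C3 was 0.14 Å too short, which counts as a hit. Turning to the sulfur end, the same structure has an S4-C5 distance of 2.51 Å. The forecast of 2.60 Å for S4-C5 was 0.09 Å too long, which counts as a hit. The closed ring has a C6-C3 distance of 1.45 Å at the product end of the path and an S4-C5 distance of 1.72 Å.

The charges are IAO charges and the bond orders are of Wiberg's kind, in the IAO basis, at B3LYP-D3(BJ)/def2-SVP. The two new contacts show C6-C3 with a bond order of 0.21 at the transition state and S4-C5 with a bond order of 0.32. The two bonds drawn triple in the reactants show C6-N7 with a bond order of 2.18 and C3-C5 with a bond order of 2.51. C6-C3 has made 17% of its change in bond order, and S4-C5 has made 26% of its change in bond order. The two forming bonds have made 22% of their change in bond order on average, and the calculation adds a synchronicity of 0.80 at the transition state. The blind forecast that the transition state would be central does not hold: this is an early transition state.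

What do the reacting atoms carry along the way? The sulfur end shows a charge of -0.11 e on S4 at the reactant end of the path and then a charge of 0.08 e on S4 at the transition state. The terminal alkyne carbon shows a charge of -0.19 e on C5 at the reactant end of the path and then a charge of -0.20 e on C5 at the transition state.

Now the energies. Unless the sentence names something else, read every energy as electronic energy at ωB97M-V/def2-TZVP on geometries from B3LYP-D3(BJ)/def2-SVP in the gas phase and every barrier as measured from the complex of the two partners. The step as a whole comes to a -77.4 kcal/mol reaction energy between the minima at the two ends of the path, in electronic energy at ωB97M-V/def2-TZVP//B3LYP-D3(BJ)/def2-SVP in the gas phase. Partner A has the HOMO of partner A at -5.7 eV at B3LYP-D3(BJ)/def2-SVP and the LUMO of partner A at -1.9 eV at B3LYP-D3(BJ)/def2-SVP. Partner B has the HOMO of partner B at -6.7 eV at B3LYP-D3(BJ)/def2-SVP and the LUMO of partner B at -1.3 eV at B3LYP-D3(BJ)/def2-SVP. Across the pair stand a gap of 4.5 eV from the HOMO of partner A to the LUMO of partner B at B3LYP-D3(BJ)/def2-SVP and a gap of 4.7 eV from the HOMO of partner B to the LUMO of partner A at B3LYP-D3(BJ)/def2-SVP.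

What does it cost to bring the two molecules to the saddle point? The 14.8 kcal/mol of electronic energy to distort partner A, the 9.8 kcal/mol of electronic energy to distort partner B and the electronic interaction energy of -20.2 kcal/mol between them add up to the barrier of 4.4 kcal/mol in electronic energy above the separated molecules at B3LYP-D3(BJ)/def2-SVP in the gas phase. The other starting point gives a barrier of 14.8 kcal/mol above the complex of the two partners, in electronic energy at B3LYP-D3(BJ)/def2-SVP in the gas phase. One caution: in a basis of this size each partner borrows the other's basis functions once the two are close, which lowers the complex and the transition state by a few kcal/mol against the separated molecules (basis-set superposition). With a continuum around the molecules, going from the gas phase to a conductor-like polarizable continuum model of toluene at B3LYP-D3(BJ)/def2-SVP, in electronic energy, raises the barrier, counted from the separated molecules, by 1.5 kcal/mol. Likewise, going from the gas phase to a conductor-like polarizable continuum model of acetonitrile at B3LYP-D3(BJ)/def2-SVP, in electronic energy, raises the barrier, counted from the separated molecules, by 3.0 kcal/mol.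

The last question is the climb from the complex. The calculation arrives at a barrier of 16.5 kcal/mol above the complex of the two partners, in electronic energy at ωB97M-V/def2-TZVP//B3LYP-D3(BJ)/def2-SVP in the gas phase. The blind forecast of 18.0 kcal/mol for the barrier in electronic energy above the complex of the two partners at ωB97M-V/def2-TZVP//B3LYP-D3(BJ)/def2-SVP in the gas phase was 1.5 kcal/mol too high, which counts as a hit.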